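The question: how does the step `C[C:9]1=[CH:3][C@H:6](C)[C:1](=[O:7])[CH2:5]1>>C[C:9](/[CH:3]=[CH:6]/C)=[CH2:5].[C-:1]#[O+:7]` run from its reactant end to its product end?

Start at the reactant end. The reactant `C[C:9]1=[CH:3][C@H:6](C)[C:1](=[O:7])[CH2:5]1` is a five-membered ring that holds a ketone and a carbon-carbon double bond and bears two methyl groups. Reading round the ring, C1 is the ketone carbon, double-bonded to O7 and single-bonded to C6 and C5. C5 is a methylene group joined to C9. C9 bears one methyl group and is double-bonded to C3. C3 carries a hydrogen and is joined to C6, and C6 bears the other methyl group and is a stereocentre as drawn.

As drawn, from left to right, this step is a cheletropic loss of carbon monoxide from a cyclic ketone to a diene.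

Now the bonds. C1 is bonded to C6 and to C5, so C6-C1 and C5-C1 both break, and C1 leaves with O7 as `[C-]#[O+]`, drawn with a triple bond between the two atoms. The remaining ring atoms make up the chain of the diene `[CH2:5]=[C:9](C)/[CH:3]=[CH:6]/C`. In that chain C6-C3 rises to a double bond, C9-C5 rises to a double bond, and C3-C9 drops to a single bond. C5 becomes the methylene end of the diene, and the two methyl groups stay on C9 and C6.

Three things are open. How high is the barrier? Where on the path does the transition state lie? And do the two breaking bonds change together or one after the other?

What follows is electronic energy at B3LYP-D3(BJ)/def2-SVP in the gas phase wherever nothing else is named, with each barrier counted from the minimum at the reactant end of the path. By bond order is meant the Wiberg bond order in the IAO basis, by charge the IAO charge.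

The atom to watch is C1, and with it the two bonds that tie it into the ring: at 49% of the stretch of the path in which the bonds change the electronic energy at B3LYP-D3(BJ)/def2-SVP in the gas phase is 52.6 kcal/mol above the minimum at the reactant end of the path, with C6-C1 at 2.11 Å (bond order 0.43), C5-C1 at 2.06 Å (0.48).

The saddle point is the next place to look at: the transition state comes at 53% of the stretch of the path in which the bonds change, and judged by how far the bond changes have come, the transition state is central. The path runs in one stage. The height of the climb to it comes out as a barrier of 52.8 kcal/mol in electronic energy above the minimum at the reactant end of the path at B3LYP-D3(BJ)/def2-SVP in the gas phase. Beside it stands a barrier of 55.6 kcal/mol in electronic energy above the minimum at the reactant end of the path at ωB97M-V/def2-TZVP//B3LYP-D3(BJ)/def2-SVP in the gas phase.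

Now the two breaking bonds, set side by side. C6-C1 reaches half of its change at 46% of the stretch of the path in which the bonds change, and C5-C1 reaches half of its change at 49% of that stretch. C6-C1 and C5-C1 are about equally far along at the transition state.

Beyond the transition state the two bonds to C1 remain the ones to look at: at 98% of the stretch of the path in which the bonds change the electronic energy at B3LYP-D3(BJ)/def2-SVP in the gas phase is 37.6 kcal/mol above the minimum at the reactant end of the path, with C6-C1 at 2.63 Å (bond order 0.06), C5-C1 at 2.68 Å (0.06). The point at 98% of that stretch is not the path's end: its energy stands 9.0 kcal/mol above the minimum at the product end of the path. For the step as a whole the calculation finds a 28.6 kcal/mol reaction energy in electronic energy between the minima at the two ends of the path at B3LYP-D3(BJ)/def2-SVP in the gas phase.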